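Look at what sits on the reacting atoms in `[CH2:2]=[N+:5]=[N-:8].c1coc([C:9]#[CH:3])n1>>c1coc([C:9]2=[CH:3][N:8]=[N:5][CH2:2]2)n1`. On the left partner, C2 is a methylene end with two hydrogens. It is bonded to N5, and N5 is bonded to the terminal N8. What does the right partner bring? C3 is the end of the triple bond and carries one hydrogen. C9 is the other end, and it carries a five-membered ring through the ring carbon that stands between the oxygen and the nitrogen of that ring.

Which atoms meet which? Two new bonds form, C2-C9 and N8-C3. So C2 ends up on the carbon that bears the ring, and N8 on the carbon that bears the hydrogen. C2-N5 drops to a single bond. C9-C3 is drawn triple on the left and double in the product. The step drawn here, read from left to right, is a 1,3-dipolar cycloaddition of a diazo compound to an alkyne.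

The saddle point and the minima on both sides were optimised at B3LYP-D3(BJ)/def2-SVP. At that saddle point the reacting atoms form a ring of five atoms. Every other level you meet today is a single point on those same structures. So what do you want to ask? How high is the barrier, what reaction energy belongs to the step, and how far do both numbers differ from level to level?

Start at home. For the energies, the level is B3LYP-D3(BJ)/def2-SVP in the gas phase, the energies are given in electronic energy and a barrier is counted from the separated molecules, unless something else is named. The calculation places the step at a barrier of 8.0 kcal/mol in electronic energy above the separated molecules at B3LYP-D3(BJ)/def2-SVP in the gas phase. Beside that barrier stands a reaction energy that comes to -60.2 kcal/mol in electronic energy between the separate, relaxed molecules of the two sides at B3LYP-D3(BJ)/def2-SVP in the gas phase.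

Now keep the same functional and take another basis set. The step then has a barrier of 10.3 kcal/mol in electronic energy above the separated molecules at B3LYP-D3(BJ)/def2-TZVP//B3LYP-D3(BJ)/def2-SVP in the gas phase. For the two ends you get a reaction energy that comes to -55.3 kcal/mol in electronic energy between the separate, relaxed molecules of the two sides at B3LYP-D3(BJ)/def2-TZVP//B3LYP-D3(BJ)/def2-SVP in the gas phase. From B3LYP-D3(BJ)/def2-SVP to B3LYP-D3(BJ)/def2-TZVP//B3LYP-D3(BJ)/def2-SVP the barrier, counted from the separated molecules, rises by 2.3 kcal/mol; both barriers are in electronic energy in the gas phase.

What about another functional on the home basis set? Here you read a barrier of 6.9 kcal/mol in electronic energy above the separated molecules at PBE0-D3(BJ)/def2-SVP//B3LYP-D3(BJ)/def2-SVP in the gas phase. The two ends are separated by a reaction energy that comes to -69.4 kcal/mol in electronic energy between the separate, relaxed molecules of the two sides at PBE0-D3(BJ)/def2-SVP//B3LYP-D3(BJ)/def2-SVP in the gas phase. From B3LYP-D3(BJ)/def2-SVP to PBE0-D3(BJ)/def2-SVP//B3LYP-D3(BJ)/def2-SVP the barrier, counted from the separated molecules, falls by 1.1 kcal/mol; both barriers are in electronic energy in the gas phase.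

One functional remains, and you meet it with two basis sets. Take the first of them. The step has a barrier of 11.6 kcal/mol in electronic energy above the separated molecules at ωB97X-D/6-311+G(d,p)//B3LYP-D3(BJ)/def2-SVP in the gas phase, and the two ends show a reaction energy that comes to -62.7 kcal/mol in electronic energy between the separate, relaxed molecules of the two sides at ωB97X-D/6-311+G(d,p)//B3LYP-D3(BJ)/def2-SVP in the gas phase. From B3LYP-D3(BJ)/def2-SVP to ωB97X-D/6-311+G(d,p)//B3LYP-D3(BJ)/def2-SVP the barrier, counted from the separated molecules, rises by 3.6 kcal/mol; both barriers are in electronic energy in the gas phase.

And the second basis set? The saddle point now stands at a barrier of 13.2 kcal/mol in electronic energy above the separated molecules at ωB97X-D/def2-TZVP//B3LYP-D3(BJ)/def2-SVP in the gas phase, and the two ends show a reaction energy that comes to -61.0 kcal/mol in electronic energy between the separate, relaxed molecules of the two sides at ωB97X-D/def2-TZVP//B3LYP-D3(BJ)/def2-SVP in the gas phase. From B3LYP-D3(BJ)/def2-SVP to ωB97X-D/def2-TZVP//B3LYP-D3(BJ)/def2-SVP the barrier, counted from the separated molecules, rises by 5.2 kcal/mol; both barriers are in electronic energy in the gas phase.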